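Which of the two ways of splitting the four-membered ring of `CC[C@@:5]1(C2CCC2)[CH2:4][C:9](=O)[O:6]1` has the lower barrier, and in what do their transition states differ?

The answer starts with the bonds that have to break and the bonds that have to gain order. The ring is made of C5, C4, C9 and O6, and its four bonds are C4-C5, C4-C9, O6-C9 and C5-O6. The labelled structure is `CC[C@@:5]1(C2CCC2)[CH2:4][C:9](=O)[O:6]1`: C5 carries the ethyl group and the cyclobutyl ring, C4 is a methylene group, C9 carries the carbonyl oxygen, and O6 links C9 to C5. A split into two molecules has to cut two ring bonds that lie opposite each other, and there are two such pairs, so the fork has two branches.

One branch is the loss of carbon dioxide: `CC[C@:5]1(C2CCC2)[CH2:4][C:9](=O)[O:6]1>>CC[C:5](C1CCC1)=[CH2:4].O=[C:9]=[O:6]`. Here C4-C9 and C5-O6 break. C4-C5 rises to a double bond and O6-C9 rises to a double bond, and the products are `C=C(CC)C1CCC1` and `O=C=O`. The other branch is the loss of a ketene: `CC[C@@:5]1(C2CCC2)[CH2:4][C:9](=O)[O:6]1>>CC[C:5](C1CCC1)=[O:6].O=[C:9]=[CH2:4]`. Here C4-C5 and O6-C9 break. C4-C9 rises to a double bond and C5-O6 rises to a double bond, and the products are `CCC(=O)C1CCC1` and `C=C=O`. The reactants drawn for the two branches are mirror images, but either enantiomer can take either path.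

The two branches are exact counterparts: the pair of bonds cut on one is the pair kept and raised to double bonds on the other. The ethyl group and the cyclobutyl ring stay on C5 in both, and the carbonyl oxygen stays on C9 in both. The difference lies in the partners. With carbon dioxide, C9 leaves with O6 and C4 stays on C5; with the ketene, C9 leaves with C4 and O6 stays on C5.

Three things are open. How far have the two breaking bonds of each path stretched at its transition state? How high does each transition state lie over the shared reactant? And how do the two reactions compare once the fragments are apart?

Bond changes come in two measures here, distance and order, and bond orders are Wiberg bond orders in the IAO basis, at B3LYP-D3(BJ)/def2-SVP. Start with the path that gives off carbon dioxide. Its saddle point shows lengths of 1.75 Å for C4-C9 and 2.24 Å for C5-O6 at the transition state of the loss of carbon dioxide path. C4-C9 has made 36% of its change in bond order, and C5-O6 has made 83% of its change in bond order.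

Now the path that gives off the ketene, where the bonds being cut are the other pair of the ring. Its saddle point shows lengths of 2.36 Å for C4-C5 and 1.68 Å for O6-C9 at the transition state of the loss of a ketene path. C4-C5 has made 70% of its change in bond order, and O6-C9 has made 49% of its change in bond order.

With both saddle points described, the question of height comes next, and both paths start from one and the same reactant. Barriers are counted from the reactant at its lowest located minimum; unless something else is named they are given in electronic energy, in the gas phase, at ωB97M-V/def2-TZVP//B3LYP-D3(BJ)/def2-SVP. Set side by side, from the loss of carbon dioxide path to the loss of a ketene path the barrier in electronic energy above the reactant at its lowest located minimum at ωB97M-V/def2-TZVP//B3LYP-D3(BJ)/def2-SVP in the gas phase goes up by 18.3 kcal/mol, from 36.8 kcal/mol to 55.1 kcal/mol. The loss of carbon dioxide path is favoured over the loss of a ketene path, of the paths computed.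

What sets the two transition states apart? Where each stands between reactant and products is the first point, and the transition state is central in both paths. Within the path that gives off carbon dioxide, which of the two breaking bonds has moved further? C5-O6 is further along than C4-C9 at the transition state of the loss of carbon dioxide path.

The fragments come next: how do the two reactions compare once the products lie apart? The reaction energy in electronic energy between the separate, relaxed molecules of the two sides at ωB97M-V/def2-TZVP//B3LYP-D3(BJ)/def2-SVP in the gas phase on the loss of carbon dioxide path, -3.6 kcal/mol, is lower than that on the loss of a ketene path, 29.7 kcal/mol. How do the two barriers read at the level used for the geometries? The barrier in electronic energy above the reactant at its lowest located minimum at B3LYP-D3(BJ)/def2-SVP in the gas phase on the loss of a ketene path, 50.4 kcal/mol, is higher than that on the loss of carbon dioxide path, 31.9 kcal/mol.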